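`N#C[CH-:8][O+:9]=[CH2:5].C#[CH:6]`

What has to be made and what has to be broken? C5-C6 forms, C8-H6 forms, C6-H6 breaks. That much is plain from the drawing, and it pays to check it atom by atom.

One reactant is `N#C[CH-:8][O+:9]=[CH2:5]`. Here O9 carries a formal positive charge and stands between two carbons: the methylene carbon C5, drawn with a double bond to O9, and C8, which carries a formal negative charge and the cyano group. The other reactant is `C#[CH:6]`, where C6 is one carbon of the triple bond and H6 is the hydrogen on it. The product is `C#[C:6][CH2:5][O:9][CH2:8]C#N`. In it C6 is attached to C5, the triple bond is still there, and the former H6 sits on C8. In the drawn product C5-O9 drops to a single bond, and the formal charges are gone.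

So the alkyne gives up its hydrogen to one end of the three-atom unit and gives its carbon to the other end. The drawing says nothing on the manner of it. Three things have to be known. Does all this happen in a single passage over a single summit? Where on that passage does the summit stand? And does the carbon arrive at the same moment as the hydrogen moves, or is there a sequence?

A word on the measures comes at this place: bond orders are Wiberg bond orders in the IAO basis and charges are IAO charges. As for the energies, the level is B3LYP-D3(BJ)/def2-SVP in the gas phase and the energies are given in electronic energy, unless something else is named; a barrier is counted from the complex of the two partners.

On the count of summits, the path runs in one stage.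

Now the summit itself. What matters there is the distance between C5 and C6, the hold that C6 still has on H6, and the gap between H6 and C8. In the calculation, at 30% of the stretch of the path in which the bonds change the electronic energy at B3LYP-D3(BJ)/def2-SVP in the gas phase is 9.0 kcal/mol above the complex of the two partners, with C8-H6 at 2.09 Å (bond order 0.09), C5-C6 at 2.08 Å (0.35), C6-H6 at 1.12 Å (0.84). This point is the saddle point: the transition state lies at 30% of the stretch of the path in which the bonds change. The climb to it comes out as a barrier of 9.0 kcal/mol in electronic energy above the complex of the two partners at B3LYP-D3(BJ)/def2-SVP in the gas phase. A sceptic asks whether a second method on the same geometry tells something else, and it yields a barrier of 10.4 kcal/mol in electronic energy above the complex of the two partners at ωB97M-V/def2-TZVP//B3LYP-D3(BJ)/def2-SVP in the gas phase.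

Which of the three changes carries the weight at the saddle point? Computed bond orders settle it: C5-C6 is further along than C8-H6 at the transition state. The hydrogen has two bonds to be judged by, the old and the new, and C8-H6 and C6-H6 are about equally far along at the transition state.

Beyond the summit the thing to watch is H6. Where does it stand once the two carbons have closed up? The optimised path has a point for this: at 76% of the stretch of the path in which the bonds change the electronic energy at B3LYP-D3(BJ)/def2-SVP in the gas phase is 3.9 kcal/mol below the complex of the two partners, with C8-H6 at 1.74 Å (bond order 0.32), C5-C6 at 1.56 Å (0.88), C6-H6 at 1.27 Å (0.57).

There remains the sequence over the whole passage. For the two bonds of the hydrogen, along the path C6-H6 and C8-H6 change together. For the carbon against the hydrogen, along the path C8-H6 lags behind C5-C6.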